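`C[CH:5]=[N+:6]=[N-:9].COC[C:2](C)=[CH2:1]`

Five atoms make up the ring in which the bonds change at the saddle point: C5, N6, N9, C1 and C2, labelled as in `C[CH:5]=[N+:6]=[N-:9].COC[C:2](C)=[CH2:1]>>COC[C@@:2]1(C)[C@@H:5](C)[N:6]=[N:9][CH2:1]1`. The step drawn here, read from left to right, is a 1,3-dipolar cycloaddition of a diazo compound to an alkene. On the left, C5 carries a methyl group and a hydrogen and is bonded to N6, and N6 is bonded to the terminal N9. In the alkene, C1 is a methylene end, and C2 bears a methyl group and a methoxymethyl group. Two bonds form, C5-C2 and N9-C1. C2-C1 drops to a single bond, and so does C5-N6. In the product, the ring runs from C2 through C5, N6, N9 and C1 back to C2.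

The saddle point and the minima on both sides were optimised at B3LYP-D3(BJ)/def2-SVP, and each other level discussed here is a single point on those structures. Three questions stand open. How high is the barrier at the level of the geometry? What do the other levels give on those structures? How far does each figure lie from the one at the level of the geometry?

Throughout this discussion, unless something else is named, barriers are counted from the separated molecules and given in electronic energy, in the gas phase, at B3LYP-D3(BJ)/def2-SVP. The calculation finds a barrier of 13.6 kcal/mol at B3LYP-D3(BJ)/def2-SVP in the gas phase, in electronic energy, above the separated molecules. For the whole step, the same level yields a reaction energy of -34.2 kcal/mol at B3LYP-D3(BJ)/def2-SVP in the gas phase, in electronic energy, between the separate, relaxed molecules of the two sides.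

Next comes a change of basis set alone, to B3LYP-D3(BJ)/def2-TZVP. That single point has a barrier of 16.2 kcal/mol at B3LYP-D3(BJ)/def2-TZVP//B3LYP-D3(BJ)/def2-SVP in the gas phase, in electronic energy, above the separated molecules. The step as a whole comes out with a reaction energy of -29.3 kcal/mol at B3LYP-D3(BJ)/def2-TZVP//B3LYP-D3(BJ)/def2-SVP in the gas phase, in electronic energy, between the separate, relaxed molecules of the two sides. Set against the geometry's own level, in electronic energy in the gas phase, the change from B3LYP-D3(BJ)/def2-SVP to B3LYP-D3(BJ)/def2-TZVP//B3LYP-D3(BJ)/def2-SVP raises the barrier, counted from the separated molecules, by 2.6 kcal/mol.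

The remaining level differs in both functional and basis set. This single point has a barrier of 16.2 kcal/mol at M06-2X/6-311+G(d,p)//B3LYP-D3(BJ)/def2-SVP in the gas phase, in electronic energy, above the separated molecules. For the whole step, it yields a reaction energy of -39.8 kcal/mol at M06-2X/6-311+G(d,p)//B3LYP-D3(BJ)/def2-SVP in the gas phase, in electronic energy, between the separate, relaxed molecules of the two sides. Set against the geometry's own level once more, in electronic energy in the gas phase, the change from B3LYP-D3(BJ)/def2-SVP to M06-2X/6-311+G(d,p)//B3LYP-D3(BJ)/def2-SVP raises the barrier, counted from the separated molecules, by 2.6 kcal/mol.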